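How high is the barrier when one ring swings past another? Turn to the drawings and read them before you touch any energy. First comes compound P: `O=S(N1CCCCC1)(=O)c1ccc(cc1)C(=O)Nc1[s:10][c:2]([c:3](-[c:6]2[c:11]([CH3:5])ccc(C)[cH:8]2)[n:9]1)[O:7][CH2:1]C`. Here C3-C6 joins a thiazole ring to a benzene ring, and the thiazole ring carries, on its far carbon, an amide nitrogen whose carbonyl group leads to a second benzene ring with a sulfonyl group and a piperidine ring. Next comes compound Q: `c1(NC(=O)c2[c:16]([n:20](-[c:17]3[cH:19]ccc[c:13]3[Cl:18])[n:12]n2)[CH3:15])c(C)c(ccc1)Cl`. Here N20-C17 joins a triazole ring, through its ring nitrogen, to a benzene ring, and the triazole ring carries an amide group whose nitrogen sits on a third ring, a benzene ring with a methyl group and a chlorine. Each shows a biaryl-type turn through the plane. What is alike at the moving part? In each drawing a benzene ring meets a ring of the azole family. What differs there? The axis of compound P has carbon at both ends, and the axis of compound Q has a nitrogen at one end. OrbMol v2 (a neural network potential) produced the geometries and energies. What flanks the first axis? Of the four atoms beside the axis of compound P, C11 bears a methyl group, C8 bears a hydrogen, C2 bears an ether oxygen and N9 is bare. Note that O7 carries an ethyl group. Going through the plane brings C2 of compound P past C8 and N9 past C11. The twist of one ring against the other of compound P goes from about 50° at the start to 4° at the saddle point and to about 55° at the end. At the saddle point the torsion C2-C3-C6-C11 of compound P comes to -176°. At the saddle point, where C2 of compound P meets C8, O7···H8 is down to 2.14 Å. At the transition state, where N9 of compound P meets C11, N9···H5 is down to 2.54 Å. C3-C6 of compound P goes from 1.48 Å at the start to 1.49 Å in the transition structure and to 1.48 Å at the end. A turn about O7-C2 of compound P comes with the motion. The scale is gas-phase electronic energy, from the starting minimum. The turn climbs a barrier of 4.6 kcal/mol for compound P. One starting conformer of each molecule was followed. The step of compound P ends 1.3 kcal/mol above its start. From there you read a return barrier of compound P of 3.3 kcal/mol. The potential aims to copy ωB97M-V/def2-TZVPD. Now take the second drawing: what flanks its axis? Next to the axis of compound Q, C16 bears a methyl group, N12 is bare, C13 bears a chlorine and C19 bears a hydrogen. Going through the plane brings C16 of compound Q past C19 and N12 past C13. The angle between the two ring planes of compound Q is about 75° at the start, 0° at the saddle and about 75° at the end. The dihedral angle C16-N20-C17-C13 of compound Q is 180° at the saddle point. Where C16 of compound Q passes C19, the nearest approach is H15···H19 at 2.02 Å. On the edge where N12 of compound Q faces C13, the closest contact at the transition state is N12···Cl18 at 2.82 Å. At the transition state N20-C17 of compound Q comes to 1.44 Å; it is 1.42 Å at the start and 1.42 Å at the end. The same turn here meets a 12.3 kcal/mol barrier for compound Q. The end of compound Q lies at 0.0 kcal/mol against the start, which counts as level. Each molecule has a single located saddle point here, and others may exist. Now set the two answers side by side: which ring pair has the taller climb? Compound Q has the higher barrier, 7.7 kcal/mol above that of compound P. Keep both drawings in view as you weigh that gap, and look past the axis to the whole of each molecule. The molecules differ in more than the groups next to the axis.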